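In `CC(C)(Cl)[C:9]#[CH:8].C1CO[BH:5]O1>>CC(C)(Cl)/[CH:9]=[CH:8]/[B:5]1OCCO1` I have to make C8-B5 and C9-H5 and break B5-H5. The step drawn here, read from left to right, is a hydroboration of an alkyne by a free monomeric borane, boron and hydrogen adding to one side over four centres. Partner A is `[CH:8]#[C:9]C(C)(C)Cl`, which bears C8 and C9, and partner B is `[BH:5]1OCCO1`, which bears H5 and B5.

Now the neighbours. C8 is the end of the chain and carries one hydrogen. C9 is joined to a carbon that holds a chlorine and two methyl groups. Partner B is a five-membered ring with two oxygens in it. B5 sits between those oxygens and also holds H5. C8-C9 is drawn triple on the left and double on the right. That leaves four atoms to watch: C8, C9, B5 and H5.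

I go to the geometry. How long are the three bonds at the saddle point? The calculation finds 1.76 Å for C8-B5 and 1.72 Å for C9-H5 and 1.27 Å for B5-H5 at the transition state. The starting point to set beside that is B5-H5 at 1.20 Å at the reactant end of the path. The structure has a single imaginary frequency of 634i cm-1. Which motion does that mode carry? Of the stretching of the three forming and breaking bonds in the imaginary mode, C9-H5 makes up 82%.

Next I want progress, and I fix my terms: by bond order is meant the Wiberg bond order in the IAO basis, by charge the IAO charge, at B3LYP-D3(BJ)/def2-SVP. How far has each new bond come? C8-B5 has covered 54% of the way to its product bond order at the transition state, and C9-H5 has covered 17% of the way to its product bond order. Which of the two is further on? C8-B5 is further along than C9-H5 at the transition state. And the bond that breaks? B5-H5 has covered 30% of the way to its product bond order at the transition state. Where does that place the whole structure? The three forming and breaking bonds have made 33% of their change in bond order on average, and this is an early transition state.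

Which partner gives electrons? Partner A has given up 0.24 e of charge at the transition state, and partner B has taken up 0.24 e of charge at the transition state.

Now the energy. Unless the sentence names something else, read every energy as electronic energy at ωB97M-V/def2-TZVP on geometries from B3LYP-D3(BJ)/def2-SVP in the gas phase and every barrier as measured from the complex of the two partners. How high is the climb? I get a 36.5 kcal/mol barrier above the complex of the two partners, in electronic energy at ωB97M-V/def2-TZVP//B3LYP-D3(BJ)/def2-SVP in the gas phase. What does it cost to bend each partner into shape? The 9.6 kcal/mol of electronic energy to distort partner A, the 27.9 kcal/mol of electronic energy to distort partner B and the electronic interaction energy of -6.7 kcal/mol between them add up to the barrier of 30.8 kcal/mol in electronic energy above the separated molecules at B3LYP-D3(BJ)/def2-SVP in the gas phase. Where does the step end? The path closes with a reaction energy of -47.6 kcal/mol between the minima at the two ends of the path, in electronic energy at ωB97M-V/def2-TZVP//B3LYP-D3(BJ)/def2-SVP in the gas phase.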